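In `CC(C)C[C:2](=[CH2:4])[CH2:8][O:5][C:6](C(F)(F)F)=[NH:7]>>CC(C)C[C:2]([CH2:4][NH:7][C:6](C(F)(F)F)=[O:5])=[CH2:8]`, the bond to be made is N7-C4 and the bond to be broken is O5-C8. As drawn, from left to right, this step is a [3,3]-sigmatropic rearrangement of an allylic imidate to an amide (the Overman type).

On the left side stands the imidate. C8 is a methylene carbon joined to O5, and O5 is joined to C6, which carries the trifluoromethyl group and a double bond to N7. N7 bears one hydrogen. C8 is attached to C2, and C2 holds a double bond to the methylene end C4 and an isobutyl group as its third substituent. Read along the chain, C4, C2, C8, O5, C6 and N7 are six atoms in a row, and the new bond joins the two ends of that row. Besides their bonds in the chain, C4 and C8 bear hydrogens alone. On the right side stands the amide, in which N7 sits between C4 and C6. C6-O5 rises to a double bond, which makes O5 the carbonyl oxygen of the amide, and N7-C6 drops to a single bond. In the carbon framework, C8-C2 rises to a double bond and C2-C4 drops to a single bond, which makes C8 the methylene end of the alkene in the product.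

Both levels are run on one set of geometries, from B3LYP-D3(BJ)/def2-SVP; electronic energies in the gas phase are used throughout; by reaction energy is meant the difference between the reactant and the product, each at its lowest located minimum. From B3LYP-D3(BJ)/def2-SVP to B3LYP-D3(BJ)/def2-TZVP this step's reaction energy goes from -20.3 kcal/mol to -18.9 kcal/mol: a shift of +1.4 kcal/mol. Within the class, over 279 counted steps, the shift has its median at +1.6 kcal/mol; +0.6 kcal/mol to +2.5 kcal/mol holds eight of ten; this step is among those counted and lies inside that span. With a further step of this class in hand, the estimate of the reaction energy at B3LYP-D3(BJ)/def2-TZVP is the value at B3LYP-D3(BJ)/def2-SVP plus 1.6 kcal/mol, usually to within 1.0 kcal/mol, as far as that span reaches from the median; what the margin covers is the shift's spread among the counted steps, not the error of either level. For this step the rule yields -20.3 kcal/mol plus 1.6 kcal/mol, that is -18.7 kcal/mol, where B3LYP-D3(BJ)/def2-TZVP gives -18.9 kcal/mol, 0.2 kcal/mol away, inside the margin.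

How often such an estimate holds was counted on some computed cases of the class; for further cases it may hold less often.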